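Let us put the step on the board: `C=C/[C:3](C(C)C)=[CH:7]\[CH:1]=[CH:4]/[CH3:2]>>C=C[C@@H:3](C(C)C)/[CH:7]=[CH:1]\[CH:4]=[CH2:2]`.

On seeing these structures the forecaster reasoned that the cis double bond C4-C1 would already hold the chain ends C2 and C3 within reach of each other. As drawn, from left to right, this step is a [1,5]-sigmatropic hydrogen shift. On the drawing, H2 sits on the methyl carbon C2, and C3 carries the isopropyl and vinyl groups beside its double bond to C7. H2-C2 breaks and H2-C3 forms; C4-C1 and C7-C3 drop to single bonds, while C2-C4 and C1-C7 rise to double bonds.

The forecaster judged that the main cost would be compressing the chain and partly breaking a strong carbon-hydrogen bond while the new one forms. The forecaster reasoned that the conjugated triene of the reactant would give way to a diene in the product, since C3 would become a saturated centre and its vinyl group would drop out of conjugation. The forecaster concluded that the step would be somewhat uphill. The forecaster argued that the isopropyl and vinyl groups on the receiving carbon C3 would raise the barrier a little.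

For the saddle point the forecaster pictured a nearly symmetric arrangement with both partial carbon-hydrogen bonds stretched. It reasoned that a product of higher energy would pull the transition state a little toward the product, so that H2-C3 would be slightly shorter than H2-C2. The forecaster concluded that the overall position would stay central.

Now we turn to the calculation, and to energies. Unless something else is named, an energy here is an electronic energy at ωB97M-V/def2-TZVP on geometries from B3LYP-D3(BJ)/def2-SVP in the gas phase and a barrier is counted from the reactant at its lowest located minimum. Between the two ends of the step stands a 4.5 kcal/mol reaction energy in electronic energy between the reactant and the product, each at its lowest located minimum at ωB97M-V/def2-TZVP//B3LYP-D3(BJ)/def2-SVP in the gas phase.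

What does the climb cost? Keeping the structures of the saddle point and of the minima on both sides as B3LYP-D3(BJ)/def2-SVP gave them, the barrier in electronic energy above the reactant at its lowest located minimum in the gas phase is 40.7 kcal/mol at B3LYP-D3(BJ)/def2-SVP, 41.9 kcal/mol at B3LYP-D3(BJ)/def2-TZVP, 38.9 kcal/mol at PBE0-D3(BJ)/def2-SVP, 39.8 kcal/mol at PBE0-D3(BJ)/def2-TZVP and 42.4 kcal/mol at ωB97M-V/def2-TZVP. The blind forecast of 35.0 kcal/mol for the barrier in electronic energy above the reactant at its lowest located minimum at ωB97M-V/def2-TZVP//B3LYP-D3(BJ)/def2-SVP in the gas phase lies 7.4 kcal/mol under the calculated value.

Next we change the medium around the molecule. At B3LYP-D3(BJ)/def2-SVP, in electronic energy, a conductor-like polarizable continuum model of toluene in place of the gas phase moves the barrier, counted from the reactant at its lowest located minimum, by 0.4 kcal/mol: the two values count as about the same. A second medium goes on the board. At B3LYP-D3(BJ)/def2-SVP, in electronic energy, a conductor-like polarizable continuum model of acetonitrile in place of the gas phase moves the barrier, counted from the reactant at its lowest located minimum, by 0.7 kcal/mol: the two values count as about the same.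

Now we look at the saddle point itself, where the calculation has a single imaginary frequency of 1487i cm-1. At the receiving end the optimised structure has H2-C3 measuring 1.47 Å at the transition state. The forecast of 1.40 Å for H2-C3 is 0.07 Å shorter than the calculated value and counts as a hit. Once the hydrogen has arrived, we read H2-C3 measuring 1.11 Å at the product end of the path. On the departing side we start from H2-C2 measuring 1.10 Å at the reactant end of the path. The saddle point has H2-C2 measuring 1.44 Å at the transition state. The forecast of 1.45 Å for H2-C2 is 0.01 Å longer than the calculated value and counts as a hit.

We can also write down bond orders and charges. By bond order is meant the Wiberg bond order in the IAO basis, by charge the IAO charge, at B3LYP-D3(BJ)/def2-SVP. Along the chain the saddle point carries a C2-C4 bond order of 1.43 at the transition state and a C1-C7 bond order of 1.53. Their two neighbours show a C4-C1 bond order of 1.38 and a C7-C3 bond order of 1.27.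

For the charges we place each atom's reactant value beside its saddle-point value. The hydrogen gives H2 with a charge of 0.14 e at the reactant end of the path and H2 with a charge of 0.13 e at the transition state. The methyl carbon gives C2 with a charge of -0.39 e at the reactant end of the path and C2 with a charge of -0.34 e at the transition state. The receiving carbon gives C3 with a charge of 0.00 e at the reactant end of the path and C3 with a charge of -0.06 e at the transition state.

That leaves the moving hydrogen's own two bonds, where the saddle point has an H2-C3 bond order of 0.43 and an H2-C2 bond order of 0.46. How far have they come? H2-C3 stands at 47% of its change in bond order, and H2-C2 stands at 52% of its change in bond order. On average the two forming and breaking bonds stand at 49% of their change in bond order. As to the look of the saddle point, the blind forecast that the transition state would be central holds: this is a central transition state.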